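The bonds to make and break come straight off the drawing, `C[c:10]1[n:11][n:6][cH:7][n:4][n:2]1.Br[C:5]#[CH:3]>>C[C@:10]12[N:11]=[N:6][C@H:7]([N:4]=[N:2]1)[C:5](Br)=[CH:3]2`: C10-C3 and C7-C5 form, and no bond is drawn as breaking. As drawn, from left to right, this step is a Diels-Alder reaction of an azine with an alkyne. The azine is `C[c:10]1[n:11][n:6][cH:7][n:4][n:2]1`, a six-membered ring of four nitrogens and two carbons, with the atoms running C10, N11, N6, C7, N4, N2. The two ring carbons stand opposite each other: C10 carries a methyl group and C7 carries a hydrogen. The alkyne is `[CH:3]#[C:5]Br`, in which C5 carries the bromine and C3 carries a hydrogen. Inside the old ring, N2-N4 and N11-N6 rise to double bonds, while C10-N2, C10-N11, N4-C7 and N6-C7 drop to single bonds. C3-C5 drops to a double bond. New in the product, `C[C@:10]12[CH:3]=[C:5](Br)[C@H:7]([N:6]=[N:11]1)[N:4]=[N:2]2`, is a cage with C10 and C7 as its bridgeheads, joined by three bridges of two atoms each: N2 and N4, N11 and N6, C3 and C5. C10 now bears the methyl group, N2, N11 and C3; C7 bears its hydrogen, N4, N6 and C5. In the steps of this class two molecules meet at the saddle point; either barrier is a height above the separated molecules; energies, harmonic frequencies and geometries are from B3LYP-D3(BJ)/def2-SVP, gas phase. No vibration is ever at rest; what all of them keep at absolute zero is the zero-point energy, and its change enters the barrier. On this step a correction of +0.9 kcal/mol links the electronic barrier, 15.2 kcal/mol, to the barrier with zero-point energy, 16.1 kcal/mol. In the 182 steps counted for this class the median correction is +1.1 kcal/mol, four in five from +0.8 kcal/mol to +1.5 kcal/mol; this step's correction lies inside that range. On a further step of the class add 1.1 kcal/mol to the electronic barrier and keep a margin of 0.4 kcal/mol: that held in at least four of five counted steps. The rule's answer for this step is 16.3 kcal/mol, the calculated barrier 16.1 kcal/mol; they part by 0.2 kcal/mol: inside the margin.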